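How high is the barrier for this ring? Let us begin with the drawing and read it slowly before any energy comes in.

`CC1(C)O[C@@H]2C3=C(/C(CO)=C\C=C/[C@@H:4]([C:2]4([OH:5])[CH2:3][CH2:7][CH2:1][CH2:6][CH2:8]4)[C@@H]3c3ccccc3)[C@@H]2O1`

The moving part is the saturated carbon ring C2-C3-C7-C1-C6-C8. No bond forms or breaks along the path, and start and end are drawn alike. What happens here is a cyclohexane ring passing out of its chair. Walk around the ring: C3 and C8 flank C2, C7 and C6 come next, and C1 lies across from C2. Only C2 carries substituents, the hydroxyl oxygen O5 and the carbon C4. That carbon C4 holds a hydrogen and belongs to the fused unsaturated framework, and its neighbour in that framework bears the phenyl group. Further along the framework sit a hydroxymethyl group and an acetal ring with paired methyl groups. The chair is the one in which C4 on C2 is axial and O5 on C2 is equatorial. The path starts from this chair, which need not be the lower one. The ring starts as a chair and ends as a boat-like form. Both energies and geometries rest on the neural network potential OrbMol v2.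

The forecaster had only the drawing and the motion to go on. It judged the start already strained, with the bulky framework on C4 leaning over the hydrogens on C7 and C6. Turning C4 to point its hydrogen over the ring, it reasoned, only softened that clash. It then argued that leaving the chair splayed the group away from its cross-ring partners, releasing part of the strain and bringing both energies down moderately from those of the parent ring. Against this, it weighed the resistance of the geminal pair at C2 to torsional change, along with the eclipsing around C2-C3 or C2-C8 at a crowded quaternary centre, and it allowed the barrier only a modest reduction. For the end form, it pictured the large group in a roomy position while the hydroxyl kept its contacts with the diene and phenyl framework, leaving the step uphill but clearly less so than in the parent ring.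

Now set that reasoning beside the calculation. Counting starts at the starting form, with gas-phase electronic energy. The path climbs from the chair to a saddle point 9.7 kcal/mol above the start. The path began from a single starting conformer. For the barrier the guess stood at 9.5 kcal/mol, 0.2 kcal/mol too low. Turn next to the far end of the path. The step ends 5.6 kcal/mol above its start. On end minus start the forecaster named 3.5 kcal/mol, which is 2.1 kcal/mol too low. The potential was fitted to ωB97M-V with def2-TZVPD. Follow the ring itself along the path. The ring's puckering amplitude moves from 0.56 Å through 0.57 Å at the top to 0.75 Å. The boat-like form faces a barrier of 4.1 kcal/mol for the way back. Other ways out of this chair, and the other chair, were not computed.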